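Student: In the drawn reaction, which atom around the amide group has its charge changed most toward the negative side on the way to the transition state?

Tutor: Here is the reaction as drawn: `C#[C:8][CH:1](N)[C:3](N)=[O:6]>>C#[C:8][O:6]/[C:3](N)=[CH:1]/N`. The reactant is a primary amide whose neighbouring carbon bears an amino group and an ethynyl group. In the product the ethynyl group sits on the former carbonyl oxygen, next to a carbon-carbon double bond. C8-O6 forms and C1-C8 breaks, and the reacting atoms make a ring of four atoms at the transition state.

The IAO charges on the labelled atoms, at B3LYP-D3(BJ)/def2-SVP, in e, each at the reactant end of the path, at the transition state and at the product end: C8 -0.04, 0.05, 0.16; C1 -0.06, -0.17, -0.20; C3 0.43, 0.38, 0.30; O6 -0.48, -0.28, -0.25.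

C1 is the carbon that bears the amino group and, on the reactant side, the ethynyl group; on the way to the transition state C1 has become more negative by 0.11 e: the largest such shift among the labelled atoms. O6 is the oxygen of the amide carbonyl, bonded to C3 on both sides of the drawing; the largest shift toward positive charge among the labelled atoms on the way to the transition state is O6's: 0.20 e.

Again reactant end, transition state, product end of the path: the Wiberg orders (IAO basis, at B3LYP-D3(BJ)/def2-SVP) of the bonds that change: C8-O6 0.00, 0.85, 1.14; C1-C8 1.03, 0.49, 0.00; C1-C3 0.89, 1.18, 1.69; C3-O6 1.73, 1.20, 0.95.

C8 is the inner carbon of the ethynyl group, the one that changes its partner from carbon to oxygen; of the bonds that form or break, C8-O6, which forms, has come furthest at the transition state, 74% of its change in bond order, and C1-C8, which breaks, least, 53%. The synchronicity at the transition state is 0.83: it is counted only over the bonds that form or break (C8-O6 and C1-C8), not over those that only change their order, and 1 would mean that all of them have gone through the same share of their change in bond order. Added up over the changing bonds that end at one atom, the Wiberg orders at the reactant end of the path, at the transition state and at the product end come to: C1 (C1-C8 and C1-C3): 1.92, 1.67, 1.69, at the transition state neither lowest nor highest by as much as 0.10; O6 (C8-O6 and C3-O6): 1.73, 2.05, 2.09, at the transition state neither lowest nor highest by as much as 0.10.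

For this shift of the ethynyl group from C1 to O6 the calculation finds an 86.8 kcal/mol barrier in electronic energy above the minimum at the reactant end of the path at ωB97M-V/def2-TZVP//B3LYP-D3(BJ)/def2-SVP in the gas phase.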